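`O=c1o[cH:8][cH:6][cH:7][cH:5]1.O=[N+]([O-])/[CH:3]=[CH:2]/C(F)(F)F`

Bonds to make: C5-C3 and C8-C2, and the drawing breaks none. The whole step as drawn: `O=c1o[cH:8][cH:6][cH:7][cH:5]1.O=[N+]([O-])/[CH:3]=[CH:2]/C(F)(F)F>>O=C1O[C@@H:8]2[CH:6]=[CH:7][C@H:5]1[C@@H:3]([N+](=O)[O-])[C@@H:2]2C(F)(F)F`.

The step drawn here, read from left to right, is a Diels-Alder reaction of a 2-pyrone with an alkene.

Start with the pyrone `O=c1[cH:5][cH:7][cH:6][cH:8]o1`. Its six-membered ring holds the ring oxygen, the carbonyl carbon with its exocyclic oxygen, and the four carbons C5, C7, C6 and C8, each carrying one hydrogen. The carbonyl carbon is bonded to C5 and to the ring oxygen, and that oxygen is bonded to C8.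

Next the alkene `O=[N+]([O-])/[CH:3]=[CH:2]/C(F)(F)F`. Its two carbons, C3 and C2, carry one hydrogen each. C3 bears the nitro group and C2 the trifluoromethyl group, and the two groups stand trans across the double bond. The nitro-bearing C3 bonds to C5, next to the carbonyl carbon. The trifluoromethyl-bearing C2 bonds to C8, next to the ring oxygen.

Bond orders in the drawing: C3-C2 drops to a single bond, as do C5-C7 and C6-C8, while C7-C6 rises to a double bond.

Product: `O=C1O[C@@H:8]2[CH:6]=[CH:7][C@H:5]1[C@@H:3]([N+](=O)[O-])[C@@H:2]2C(F)(F)F`. New in it is a six-membered all-carbon ring of C5, C3, C2, C8, C6 and C7, which makes the molecule a bicycle with C5 and C8 as bridgeheads. Three two-atom bridges link them: the ester unit, the C7-C6 double bond and C3-C2. C5, C3, C2 and C8 are all stereocentres as drawn.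

Counted from the separated molecules: electronic energies, gas phase, geometries from B3LYP-D3(BJ)/def2-SVP throughout. Between B3LYP/def2-SVP and B3LYP-D3(BJ)/def2-SVP this step's barrier moves by -11.6 kcal/mol: from 21.9 kcal/mol to 10.3 kcal/mol. For that change the class's median is -12.4 kcal/mol over 180 steps computed alike; eight of ten lie between -13.5 kcal/mol and -11.0 kcal/mol; this step lies inside that span. Take the barrier at B3LYP/def2-SVP of a next step computed alike and add the median of its class; the barrier at B3LYP-D3(BJ)/def2-SVP should lie within 1.4 kcal/mol of that: the sum lay that near in eight of ten or more of the steps counted. With nothing added this step's barriers at B3LYP/def2-SVP and at B3LYP-D3(BJ)/def2-SVP lie 11.6 kcal/mol apart; with the median added the sum reads 9.5 kcal/mol and misses by 0.8 kcal/mol: within the allowance. None of the 180 steps counted is this step.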